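`[N-:1]=[N+:7]=[O:2].C1CC1[CH:4]=[CH2:5]>>C1CC1[C@@H:4]1[O:2][N:7]=[N:1][CH2:5]1`

`[N-:1]=[N+:7]=[O:2].COC[CH:4]=[CH2:5]>>COC[C@@H:4]1[O:2][N:7]=[N:1][CH2:5]1`

Taken from left to right as drawn, the one reaction is a 1,3-dipolar cycloaddition of nitrous oxide to an alkene and so is the other.

The single change between the two reactions is the group on C4: a cyclopropyl group in the cyclopropyl member, a methoxymethyl group in the methoxymethyl member. On the left-hand side of each stand two separate molecules, nitrous oxide with its chain N1, N7, O2 and an alkene with the double bond C4-C5, whose C5 end is a methylene end. On the right-hand side stands one molecule, a five-membered ring running C4, O2, N7, N1, C5. The right-hand side has two bonds that the left-hand side lacks: O2-C4 forms and N1-C5 forms. C4-C5 drops to a single bond, O2-N7 drops to a single bond, and the formal charges on N1 and N7 are gone. The changed group sits directly on C4, an atom whose bonds change, on both sides: on the alkene carbon at left and on the ring carbon bonded to O2 at right.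

The four numbers rest on the structures optimised at B3LYP-D3(BJ)/def2-SVP, on which the harmonic frequencies are computed at the same level; a reaction energy is, for both members, the difference between the separate, relaxed molecules of the two sides, left-hand side subtracted from right-hand side; neither the level nor the medium changes: each number is a reaction energy at B3LYP-D3(BJ)/def2-SVP in the gas phase; which member has the lower, that is the more negative, reaction energy is said only for differences above 1.0 kcal/mol; zero-point correction means adding, for each molecule, the energy that its harmonic vibrations keep at absolute zero.

For the reaction energy in electronic energy the calculation returns -8.5 kcal/mol for the cyclopropyl member and -10.0 kcal/mol for the methoxymethyl member: a difference of 1.5 kcal/mol, and the methoxymethyl member lies lower.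

In the zero-point-corrected energy the cyclopropyl member shows a reaction energy of -5.1 kcal/mol, the methoxymethyl member one of -6.6 kcal/mol; the difference comes to 1.5 kcal/mol, and the lower value belongs to the methoxymethyl member.

Subtracting the cyclopropyl member's reaction energy from the methoxymethyl member's gives the energy of a formal exchange: the methoxymethyl member's reaction forwards, the cyclopropyl member's backwards.

On going from electronic energy to the zero-point-corrected energy the reaction energy of the cyclopropyl member shifts by +3.4 kcal/mol, the one of the methoxymethyl member by +3.4 kcal/mol; the difference is -1.5 kcal/mol both times: unchanged to the tenth.

In this class, where 104 pairs of 119 reactions are counted, 0.2 kcal/mol is the median size of a difference's change, 3.1 kcal/mol that of a reaction energy's shift; in eight pairs out of ten the change is 0.4 kcal/mol or less; of 76 pairs with a lower member in electronic energy, that member is still the lower in the zero-point-corrected energy in 72, the other one in none, and the call is too close in 4; this pair is part of that count.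

If a further pair from the class is to be judged, take the difference as it stands in electronic energy and use that value in the zero-point-corrected energy: eight pairs out of ten stay within 0.4 kcal/mol; of the 76 ranked pairs the ranking survives in 72; one reaction energy alone shifts by 3.1 kcal/mol in the median, at least double the 0.2 kcal/mol of a difference; the 0.4 kcal/mol reflects how the differences scatter, not how accurate the harmonic treatment is.

The rule holds exactly here: the difference is the same to the tenth at both settings; in electronic energy as in the zero-point-corrected energy, the lower reaction energy belongs to the methoxymethyl member.

How often such an estimate holds was counted on some computed cases of the class; for further cases it may hold less often.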